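At the reactant end of the path stand two partners: the nitrone `C=CC[N+:9](=[CH2:8])[O-:1]` and the alkene `COB(OC)[CH:2]=[CH2:5]`. In the nitrone, N9 is joined by a double bond to the methylene carbon C8 and by a single bond to the oxygen O1, and it also bears an allyl group. In the alkene, C2 bears the dimethoxyboryl group and is joined by a double bond to the terminal methylene carbon C5. The drawing ends at `C=CC[N:9]1[CH2:8][C@@H:2](B(OC)OC)[CH2:5][O:1]1`.

The step drawn here, read from left to right, is a 1,3-dipolar cycloaddition of a nitrone to an alkene. Two bonds form, C8-C2 and O1-C5. C8-N9 drops to a single bond, and C2-C5 drops to a single bond. As drawn, the product holds a five-membered ring that runs through N9, C8, C2, C5 and O1, with the allyl group still on N9 and the dimethoxyboryl group on C2. The carbon-carbon double bond of the allyl group is drawn alike on both sides. The drawing fixes which atoms join; what it leaves open is the energy along the way.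

Two conventions apply from here on. In this discussion, energies are given in electronic energy at B3LYP-D3(BJ)/def2-SVP in the gas phase and a barrier is counted from the complex of the two partners, unless something else is named. Here, bond orders are Wiberg bond orders in the IAO basis.

The atoms to watch are the two pairs C8 with C2 and O1 with C5: once 3% of the stretch of the path in which the bonds change lies behind, the electronic energy at B3LYP-D3(BJ)/def2-SVP in the gas phase has come to 2.1 kcal/mol above the complex of the two partners; C8-C2 measures 2.74 Å (bond order 0.06), O1-C5 measures 2.43 Å (0.11).

Where on this path does the transition state lie? The transition state lies at 49% of the stretch of the path in which the bonds change. How high does it stand? In the calculation the climb amounts to a 9.5 kcal/mol barrier in electronic energy above the complex of the two partners at B3LYP-D3(BJ)/def2-SVP in the gas phase, and alongside it stands an 11.8 kcal/mol barrier in electronic energy above the complex of the two partners at ωB97M-V/def2-TZVP//B3LYP-D3(BJ)/def2-SVP in the gas phase.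

How far have the bond changes come at that saddle point? Judged by how far the bond changes have come at the transition state, 39% on average (under 40% early, over 60% late), the transition state is early; the per cent of the stretch says where it lies on the way, which is another measure. The transition state is endo, with the dimethoxyboryl group as the reference, and its reacting atoms form a ring of five atoms. The path has a single stage.

On the product side of the transition state, attention returns to C8-C2 and O1-C5: once 98% of the stretch of the path in which the bonds change lies behind, the electronic energy at B3LYP-D3(BJ)/def2-SVP in the gas phase has come to 16.2 kcal/mol below the complex of the two partners; C8-C2 measures 1.69 Å (bond order 0.88), O1-C5 measures 1.52 Å (0.90).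

The point at 98% of that stretch is not the path's end: its energy stands 5.6 kcal/mol above the minimum at the product end of the path. The calculation gives a -21.8 kcal/mol reaction energy in electronic energy between the minima at the two ends of the path at B3LYP-D3(BJ)/def2-SVP in the gas phase.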